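`c1csc([C:6]#[N+:9][O-:2])c1.C/[CH:1]=[CH:5]/[N+](=O)[O-]`

Five atoms, C6, N9, O2, C1 and C5, make up the ring in which the bonds change at the saddle point of this step: `c1csc([C:6]#[N+:9][O-:2])c1.C/[CH:1]=[CH:5]/[N+](=O)[O-]>>C[C@H:1]1[O:2][N:9]=[C:6](c2cccs2)[C@@H:5]1[N+](=O)[O-]`. The step drawn here, read from left to right, is a 1,3-dipolar cycloaddition of a nitrile oxide to an alkene.

Look at the left side. C6 carries the thiophene ring and is drawn with a triple bond to N9, and N9 is joined to O2; N9 bears the positive formal charge and O2 the negative one. The second molecule has its double bond between C1 and C5, with a methyl group on C1 and the nitro group on C5. Now the right side. C6-C5 and O2-C1 are the two new bonds, and they close the ring of the product. C5-C1 drops to a single bond, and C6-N9 is drawn double there. The formal charges on N9 and O2 are gone. So the carbon with the nitro group ends up bonded to the carbon with the thiophene ring, and the carbon with the methyl group ends up bonded to oxygen.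

A drawing gives me the bonds and leaves the energies open. How high does the saddle point stand above the two separate molecules? How far does that number differ from one level of theory to the next? And what separates the two sides in energy?

The saddle point and the minima on both sides were optimised at B3LYP-D3(BJ)/def2-SVP. Each other level named below is a single point on those structures. Unless something else is named, an energy here is an electronic energy at B3LYP-D3(BJ)/def2-SVP in the gas phase and a barrier is counted from the separated molecules.

Start with the shifts. The opening change keeps the name of the functional and replaces only the basis set. In electronic energy in the gas phase, the change from B3LYP-D3(BJ)/def2-SVP to B3LYP-D3(BJ)/def2-TZVP//B3LYP-D3(BJ)/def2-SVP raises the barrier, counted from the separated molecules, by 3.6 kcal/mol. Three further levels replace the functional and the basis set both. In electronic energy in the gas phase, the change from B3LYP-D3(BJ)/def2-SVP to M06-2X/6-31G(d)//B3LYP-D3(BJ)/def2-SVP raises the barrier, counted from the separated molecules, by 2.6 kcal/mol. In electronic energy in the gas phase, the change from B3LYP-D3(BJ)/def2-SVP to ωB97M-V/def2-TZVP//B3LYP-D3(BJ)/def2-SVP raises the barrier, counted from the separated molecules, by 4.0 kcal/mol. In electronic energy in the gas phase, the change from B3LYP-D3(BJ)/def2-SVP to ωB97X-D/6-311+G(d,p)//B3LYP-D3(BJ)/def2-SVP raises the barrier, counted from the separated molecules, by 5.3 kcal/mol.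

Now the barriers themselves, in the same order, with the geometry's own level at the head. Keeping the structures of the saddle point and of the minima on both sides as B3LYP-D3(BJ)/def2-SVP gave them, the barrier in electronic energy above the separated molecules in the gas phase is 5.1 kcal/mol at B3LYP-D3(BJ)/def2-SVP, 8.7 kcal/mol at B3LYP-D3(BJ)/def2-TZVP, 7.7 kcal/mol at M06-2X/6-31G(d), 9.1 kcal/mol at ωB97M-V/def2-TZVP and 10.4 kcal/mol at ωB97X-D/6-311+G(d,p).

That leaves the full conversion into the ring product, taken through the levels in the same order. The calculation opens with a reaction energy that comes to -42.6 kcal/mol between the separate, relaxed molecules of the two sides, in electronic energy at B3LYP-D3(BJ)/def2-SVP in the gas phase. Next comes a reaction energy that comes to -37.2 kcal/mol between the separate, relaxed molecules of the two sides, in electronic energy at B3LYP-D3(BJ)/def2-TZVP//B3LYP-D3(BJ)/def2-SVP in the gas phase. Then stands a reaction energy that comes to -52.1 kcal/mol between the separate, relaxed molecules of the two sides, in electronic energy at M06-2X/6-31G(d)//B3LYP-D3(BJ)/def2-SVP in the gas phase. Behind it comes a reaction energy that comes to -48.9 kcal/mol between the separate, relaxed molecules of the two sides, in electronic energy at ωB97M-V/def2-TZVP//B3LYP-D3(BJ)/def2-SVP in the gas phase. The series closes with a reaction energy that comes to -45.6 kcal/mol between the separate, relaxed molecules of the two sides, in electronic energy at ωB97X-D/6-311+G(d,p)//B3LYP-D3(BJ)/def2-SVP in the gas phase.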